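`FC(F)[C:1](=[CH2:5])[N-:2][N+:4]#[C:3]c1ccccc1>>FC(F)[C:1]1=[N:2][N:4]=[C:3](c2ccccc2)[CH2:5]1`

`c1ccc(O[C:1](=[CH2:5])[N-:2][N+:4]#[C:3]c2ccccc2)cc1>>c1ccc(O[C:1]2=[N:2][N:4]=[C:3](c3ccccc3)[CH2:5]2)cc1`

The two reactions shown share their class: either one, taken from left to right as drawn, is a 1,5-electrocyclisation of an N-vinyl nitrile imine.

One swap separates the two drawings: the difluoromethyl member carries a difluoromethyl group where the phenoxy member carries a phenoxy group. Left-hand side, both members: an open chain. A methylene end, C5, is double-bonded to C1. C1 is bonded to N2, which has a formal negative charge, and N2 is bonded to N4, which has a formal positive charge. N4 is triple-bonded to C3, and C3 bears a phenyl ring. Right-hand side, both members: a five-membered ring made of C1, N2, N4, C3 and C5, with no formal charges left.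

One bond is new on the right: C3-C5 forms and closes the ring. No bond is lost outright, since every pair of atoms bonded on the left is still bonded on the right. C1-C5 drops to a single bond, C3-N4 goes from a triple to a double bond, and N2-C1 rises to a double bond.

The changed group sits on C1 on both sides, attached through its carbon in the difluoromethyl member and through its oxygen in the phenoxy member. That places it on an atom whose bonds change, with C1 at one end of both N2-C1 and C1-C5, and next to C5, one end of the new bond.

A reaction energy is, for both members, the difference between the reactant and the product, each at its lowest located minimum, left-hand side subtracted from right-hand side; structures are not part of the comparison: reactants and products are those of B3LYP-D3(BJ)/def2-SVP, and so are the harmonic frequencies; neither the level nor the medium changes: each number is a reaction energy at B3LYP-D3(BJ)/def2-SVP in the gas phase; reaction energies are ranked with their signs, the more negative being the lower, and not ranked at 1.0 kcal/mol or less apart; the conditions behind a free energy are an ideal gas at 1 atm for each molecule, and 298.15 K. The difluoromethyl member has a reaction energy of -38.7 kcal/mol in electronic energy, the phenoxy member one of -39.6 kcal/mol: a difference of 0.9 kcal/mol, too close to call. In free energy, -35.1 kcal/mol is computed as the reaction energy of the difluoromethyl member, -36.4 kcal/mol as that of the phenoxy member; the two differ by 1.3 kcal/mol, with the phenoxy member the lower. Subtracting the difluoromethyl member's reaction energy from the phenoxy member's gives the energy of a formal exchange: the phenoxy member's reaction forwards, the difluoromethyl member's backwards. The difluoromethyl member's reaction energy shifts by +3.6 kcal/mol between electronic energy and free energy; the phenoxy member's shifts by +3.2 kcal/mol; the difference reads -0.9 kcal/mol in electronic energy and -1.3 kcal/mol in free energy and so changes by 0.4 kcal/mol. For this class the count runs over 86 pairs, which draw on 59 reactions: by size, reaction energies shift by 3.6 kcal/mol in the median and differences change by 0.3 kcal/mol; eight in ten differences change by no more than 0.7 kcal/mol; ranking is possible in electronic energy for 54 pairs: in free energy the ranking comes out the same in 49, opposite in none, too close to call in 5; this pair was itself counted. For one more pair from the class, no correction is applied: the difference in electronic energy is taken over in free energy, and eight times out of ten that misses by 0.7 kcal/mol or less; the ranking is kept in 49 of 54 ranked pairs; single reaction energies are shifted at least twice as much, 3.6 kcal/mol against 0.3 kcal/mol in the median; the accuracy of the harmonic treatment is not what these counts test. Held against that rule, this pair's difference changes by 0.4 kcal/mol, within the rule's 0.7 kcal/mol; in electronic energy no lower member can be named, while in free energy the phenoxy member lies lower.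

How often such an estimate holds was counted on some computed cases of the class; for further cases it may hold less often.

On the same geometries the more reliable ωB97M-V/def2-TZVP gives electronic reaction energies of -50.5 kcal/mol for the difluoromethyl member and -49.5 kcal/mol for the phenoxy member. In free energy, by the same corrections as above, they become -46.9 kcal/mol for the difluoromethyl member and -46.3 kcal/mol for the phenoxy member, so there the two reaction energies are too close to rank.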